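How high is the barrier to turning the amide in each of these molecules? A full answer starts from the drawings, names the atoms at the axis, and only then gives energies. `[C:3]([N:2]1[C@H:4](C(O)=O)CC[CH2:1]1)(=[O:5])[C@H:6](C)S(=O)(=O)[C@@H](C(O)=O)CCc1ccccc1` is compound P: N2 sits in a pyrrolidine ring, held there by C1 and C4, with a carboxylic acid on C4, while C3 carries O5 and the open-chain carbon C6, which bears a methyl group and a sulfonyl group. `c1cc2nc(-c3c(F)cc(cc3)CN3CC(C3)C(=O)O)sc2c[c:10]1[C:9](=[O:7])[N:11]1[C@H:8](C)SC[CH2:12]1` is compound Q: N11 sits in a thiazolidine ring, held by C8 and C12, with a methyl group on C8, while C9 carries O7 and the aromatic carbon C10 of a benzothiazole. The step, each time, is a rotation about the bond from carbon to nitrogen in a tertiary amide. The two axes share their outline: a carbonyl carbon on one end, a ring nitrogen on the other, and on that nitrogen one ring carbon with a branch and one methylene carbon. Both geometries and energies rest on OrbMol v2, a neural network potential. They part at the carbonyl carbon, which holds an open-chain neighbour in compound P and a ring carbon of an aromatic system in compound Q, and at the ring itself, which holds sulfur only in compound Q. The measure is gas-phase electronic energy, from the starting form. Turning C3-N2 carries the molecule over a saddle point 16.4 kcal/mol above the start for compound P. One starting conformer of each molecule was followed. The side of O5 of compound P is held by C4 before the turn and by C1 after the turn. C3-N2 of compound P reads 1.42 Å in the transition structure, against 1.35 Å before the turn and 1.35 Å after the turn. The angle sum at N2 of compound P moves from 360° through about 340° in the transition structure to 359°. At the transition state both groups on N2 of compound P lean toward O5, one on each face of the carbonyl plane. The end minus the start of compound P comes to 0.1 kcal/mol, and the two count as level. The potential imitates ωB97M-V with def2-TZVPD. Turning C9-N11 is the matching step, and it meets a 9.7 kcal/mol barrier for compound Q. Before the turn C8 of compound Q stands on the side of O7, and after the turn C12 does. C9-N11 of compound Q moves from 1.37 Å through 1.45 Å at the transition state to 1.39 Å. C9-C10 of compound Q turns as well on the way. Each molecule has a single located transition state here, and more may exist. The second minimum of compound Q sits 5.0 kcal/mol above the first. The barrier of compound P is 6.7 kcal/mol higher than that of compound Q. Back at the drawings, C6 stands on C3 and C10 on C9, and C4 carries a carboxylic acid where C8 carries a methyl group. These are different molecules, so a gap in barrier need not come from the axis alone.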